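`CC(=O)[C:8]#[N+:2][O-:3].COC(=O)[C:4](C(F)F)=[O:6]`

I have two bonds to make, C8-O6 and O3-C4, and this is the drawing: `CC(=O)[C:8]#[N+:2][O-:3].COC(=O)[C:4](C(F)F)=[O:6]>>COC(=O)[C@@:4]1(C(F)F)[O:3][N:2]=[C:8](C(C)=O)[O:6]1`. No bond breaks outright in it. O6-C4 drops to a single bond. C8-N2 is drawn triple on the left and double on the right. N2-O3 is drawn single on both sides. O3 is the terminal oxygen on N2, and O6 is the carbonyl oxygen on C4. On the left, N2 carries a formal positive charge and O3 a formal negative charge. On the right, both are neutral. C8 carries the acetyl group. C4 carries the difluoromethyl group and the methyl ester group. The product holds a five-membered ring: C4, O3, N2, C8, O6.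

As drawn, from left to right, this step is a 1,3-dipolar cycloaddition of a nitrile oxide to a carbonyl group.

Partner A is `CC(=O)[C:8]#[N+:2][O-:3]`, which bears N2, O3 and C8, and partner B is `COC(=O)[C:4](=[O:6])C(F)F`, which bears C4 and O6.

I set my questions now. How long are the new bonds at the saddle point? How far has each come? Which partner gives electrons? What does bending each partner cost? How high is the climb, and where does the step end? I take them in that order.

Geometry comes now. The optimised saddle point has 1.94 Å for C8-O6 and 2.12 Å for O3-C4 at the transition state. For comparison, I take C8-O6 at 1.36 Å at the product end of the path and O3-C4 at 1.44 Å.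

Next I need progress. The bond orders are of Wiberg's kind, in the IAO basis and the charges are IAO charges, at B3LYP-D3(BJ)/def2-SVP. I read a bond order of 0.33 for C8-O6 at the transition state and a bond order of 0.29 for O3-C4. C8-O6 and O3-C4 are about equally far along at the transition state. The two forming bonds have made 30% of their change in bond order on average at the transition state, and the saddle point is early. For the three bonds already present, I read a bond order of 2.09 for C8-N2 at the transition state, a bond order of 1.56 for O6-C4 and a bond order of 1.37 for N2-O3. The path has a single stage.

Now the electrons. Which way do they go? The gap from the HOMO of partner B to the LUMO of partner A at B3LYP-D3(BJ)/def2-SVP, 5.4 eV, is larger than the gap from the HOMO of partner A to the LUMO of partner B at B3LYP-D3(BJ)/def2-SVP, 4.9 eV. In the calculation, partner A has given up 0.12 e of charge at the transition state.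

Energies are next. Here the level is ωB97M-V/def2-TZVP//B3LYP-D3(BJ)/def2-SVP in the gas phase, energies are told in free energy (harmonic, 1 M) and a barrier is measured from the complex of the two partners, save where something else is named. What does the bending cost? The electronic distortion energy of partner B at B3LYP-D3(BJ)/def2-SVP in the gas phase, 4.9 kcal/mol, is smaller than that of partner A, 23.1 kcal/mol. Against that cost I set an electronic interaction energy of -26.2 kcal/mol between the two distorted partners at the transition state at B3LYP-D3(BJ)/def2-SVP in the gas phase.

How high is the climb? The calculation gives a 16.9 kcal/mol barrier above the complex of the two partners, in free energy (harmonic, 1 M) at ωB97M-V/def2-TZVP//B3LYP-D3(BJ)/def2-SVP in the gas phase.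

And where does the step end? The computed path closes with a -27.0 kcal/mol reaction energy between the minima at the two ends of the path, in free energy (harmonic, 1 M) at ωB97M-V/def2-TZVP//B3LYP-D3(BJ)/def2-SVP in the gas phase.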